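The reactant `F/[CH:4]=[CH:7]\[O:8][CH2:3][CH:6]=[CH2:2]` is an ether in which O8 links two unsaturated arms. On one side O8 is bonded to the vinylic carbon C7, whose partner C4 carries the fluorine; on the other side it is bonded to the methylene carbon C3, which is followed by C6 and the terminal methylene C2. In the product `F[C@H:4]([CH2:2][CH:6]=[CH2:3])[CH:7]=[O:8]` the fluorine still sits on C4, now a saturated stereocentre next to an aldehyde group. Reading the two drawings against each other, C4-C2 forms and O8-C3 breaks. Within the same step C7-O8 rises to a double bond and C3-C6 rises to a double bond, while C4-C7 drops to a single bond and C6-C2 drops to a single bond. The reacting atoms form a ring of six atoms at the transition state, and the optimised saddle point has the boat shape.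

How high is this saddle point, and how does the answer depend on the kind of energy and on the level that is quoted? A convention comes first: barriers are counted from the reactant at its lowest located minimum; unless something else is named they are given in electronic energy, in the gas phase, at ωB97M-V/def2-TZVP//B3LYP-D3(BJ)/def2-SVP.

On that footing the calculation finds a 34.1 kcal/mol barrier in electronic energy above the reactant at its lowest located minimum at ωB97M-V/def2-TZVP//B3LYP-D3(BJ)/def2-SVP in the gas phase. With the vibrational ground state included, one obtains a 32.6 kcal/mol barrier in electronic energy with zero-point energy above the reactant at its lowest located minimum at ωB97M-V/def2-TZVP//B3LYP-D3(BJ)/def2-SVP in the gas phase. The enthalpy of activation is the difference in enthalpy between the saddle point and the reactant, that is, the electronic difference together with the zero-point and thermal contributions of both structures. For this rearrangement it appears as a 32.1 kcal/mol barrier in enthalpy above the reactant at its lowest located minimum at ωB97M-V/def2-TZVP//B3LYP-D3(BJ)/def2-SVP in the gas phase. As for the correction itself, going from electronic energy to enthalpy at B3LYP-D3(BJ)/def2-SVP in the gas phase lowers the barrier, counted from the reactant at its lowest located minimum, by 2.0 kcal/mol. The next kind is the free energy, computed as a 33.8 kcal/mol barrier in free energy (harmonic, 1 atm) above the reactant at its lowest located minimum at ωB97M-V/def2-TZVP//B3LYP-D3(BJ)/def2-SVP in the gas phase. In terms of the correction, going from electronic energy to free energy (harmonic, 1 atm) at B3LYP-D3(BJ)/def2-SVP in the gas phase moves the barrier, counted from the reactant at its lowest located minimum, by 0.3 kcal/mol, which counts as about the same.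

The same geometries can be re-evaluated at other levels, and here the barrier in electronic energy above the reactant at its lowest located minimum in the gas phase, always with the saddle point and the minima on both sides as optimised at B3LYP-D3(BJ)/def2-SVP, comes to 28.7 kcal/mol at B3LYP-D3(BJ)/def2-SVP, 35.6 kcal/mol at M06-2X/6-31G(d), 34.1 kcal/mol at ωB97X-D/def2-TZVP and 34.1 kcal/mol at ωB97M-V/def2-TZVP. Against the level of the geometry, in electronic energy in the gas phase, the change from B3LYP-D3(BJ)/def2-SVP to M06-2X/6-31G(d)//B3LYP-D3(BJ)/def2-SVP raises the barrier, counted from the reactant at its lowest located minimum, by 6.9 kcal/mol. Likewise, in electronic energy in the gas phase, the change from B3LYP-D3(BJ)/def2-SVP to ωB97X-D/def2-TZVP//B3LYP-D3(BJ)/def2-SVP raises the barrier, counted from the reactant at its lowest located minimum, by 5.4 kcal/mol.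

What remains is the handling of the low modes and the standard state, and with both changed the step has a 33.4 kcal/mol barrier in free energy (low modes after Grimme, 1 M) above the reactant at its lowest located minimum at ωB97M-V/def2-TZVP//B3LYP-D3(BJ)/def2-SVP in the gas phase.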